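Student: When a paper quotes the barrier of this cycloaddition, which number is meant?

Tutor: Look at the structures before any number. The azide `C[Si](C)(C)[N:1]=[N+:8]=[N-:5]` carries a trimethylsilyl group on N1, and N8 and N5 complete the chain. In the alkene `C/[CH:7]=[CH:6]/OC` a methoxy group sits on C6 and a methyl group on C7. The whole step is `C[Si](C)(C)[N:1]=[N+:8]=[N-:5].CO/[CH:6]=[CH:7]/C>>CO[C@H:6]1[N:1]([Si](C)(C)C)[N:8]=[N:5][C@@H:7]1C`. N1-C6 forms and N5-C7 forms, and the product `CO[C@@H]1[C@@H](C)N=NN1[Si](C)(C)C` holds a ring of five atoms as drawn.

A forecaster who saw only the structures reasoned that the methoxy group would push electron density toward C7. It reasoned that N5 would be the electrophilic end of the azide, so that the two partners should suit each other. The forecaster expected the barrier to lie below that of an azide and alkene lacking such bias. For the reaction energy, the forecaster reasoned that two pi bonds would be traded for two sigma bonds, and it expected the gain to be tempered by the conjugation that the oxygen would give up.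

Now a convention is needed: unless something else is named, an energy here is an electronic energy at ωB97M-V/def2-TZVP on geometries from B3LYP-D3(BJ)/def2-SVP in the gas phase, and a barrier is counted from the separated molecules. For the saddle point the calculation gives a barrier in electronic energy above the separated molecules at ωB97M-V/def2-TZVP//B3LYP-D3(BJ)/def2-SVP in the gas phase that comes to 23.5 kcal/mol. The blind forecast of 18.0 kcal/mol for the barrier in electronic energy above the separated molecules at ωB97M-V/def2-TZVP//B3LYP-D3(BJ)/def2-SVP in the gas phase came out 5.5 kcal/mol too low. On the energy of the whole step, the blind forecast of -29.0 kcal/mol for the reaction energy in electronic energy between the separate, relaxed molecules of the two sides at ωB97M-V/def2-TZVP//B3LYP-D3(BJ)/def2-SVP in the gas phase came out 0.9 kcal/mol too low, which counts as a hit.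

That is one meaning of the barrier. Next we change the kind of energy and keep the same saddle point. As for the vibrational ground state, going from electronic energy to electronic energy with zero-point energy at B3LYP-D3(BJ)/def2-SVP in the gas phase moves the barrier, counted from the separated molecules, by 0.8 kcal/mol, which counts as about the same. One kind further, going from electronic energy to enthalpy at B3LYP-D3(BJ)/def2-SVP in the gas phase moves the barrier, counted from the separated molecules, by 0.3 kcal/mol, which counts as about the same. The next kind is another matter: going from electronic energy to free energy (harmonic, 1 atm) at B3LYP-D3(BJ)/def2-SVP in the gas phase raises the barrier, counted from the separated molecules, by 14.1 kcal/mol. With the soft vibrations treated differently, going from electronic energy to free energy (low modes after Grimme, 1 atm) at B3LYP-D3(BJ)/def2-SVP in the gas phase raises the barrier, counted from the separated molecules, by 14.6 kcal/mol. A standard state fixes the concentration or pressure at which every species is taken to be present, and for dissolved species the usual choice is one mole per litre. With that choice the same step has a barrier in free energy (low modes after Grimme, 1 M) above the separated molecules at ωB97M-V/def2-TZVP//B3LYP-D3(BJ)/def2-SVP in the gas phase that comes to 36.2 kcal/mol.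

The remaining question is where the count begins. The two reactants can also be taken as already joined to each other when the climb starts. Counted in that way, the computed climb is a barrier in electronic energy above the complex of the two partners at ωB97M-V/def2-TZVP//B3LYP-D3(BJ)/def2-SVP in the gas phase that comes to 29.0 kcal/mol. At the level of the geometries, counted from the complex of the two partners the barrier in electronic energy at B3LYP-D3(BJ)/def2-SVP in the gas phase is 7.8 kcal/mol higher than counted from the separated molecules. Keep basis-set superposition in mind: with a double-zeta basis, partners that sit close use each other's basis functions, so the complex and the saddle point both come out a few kcal/mol too low relative to the separated molecules.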